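In `C[C:3](C)=[C:9]=O.C[C:6]#[C:8]C#N>>C[C:3]1(C)[C:9](=O)[C:8](C#N)=[C:6]1C`, two methyl groups sit on C3, a doubly bonded oxygen on C9, one methyl group on C6 and a cyano group on C8. The step drawn here, read from left to right, is a [2+2] cycloaddition of a ketene with an alkyne to a cyclobutenone. The left side holds two molecules. The ketene `C[C:3](C)=[C:9]=O` is dimethylketene: C3 is double-bonded to C9, and C9 is double-bonded to oxygen, so C9 has two neighbours and no other substituent. The alkyne `C[C:6]#[C:8]C#N` is an open chain whose triple bond joins C6 to C8; each of these two carbons has one substituent. The right side holds a single molecule, `C[C:6]1=[C:8](C#N)[C:9](=O)[C:3]1(C)C`, with a four-membered ring of carbon atoms, one of them a ketone carbon. Two bonds are new on the product side, C3-C6 and C9-C8, and each links a ketene carbon to an alkyne carbon. No bond drawn on the left is gone outright. C3-C9 drops to a single bond, and C8-C6 is a triple bond on the left and a double bond on the right. In the ring, C9 stands between C3 and C8, and C6 between C8 and C3, so the cyano-bearing carbon and the carbon with two methyl groups both flank the ketone carbon C9. One set of geometries, optimised at B3LYP-D3(BJ)/def2-SVP, serves both levels; by reaction energy is meant the difference between the separate, relaxed molecules of the two sides; the comparison is of electronic energies in the gas phase. This step's reaction energy is -37.4 kcal/mol at B3LYP/def2-SVP and -44.3 kcal/mol at B3LYP-D3(BJ)/def2-SVP; that is a shift of -6.9 kcal/mol. Among the 76 steps counted for this class, the median shift is -5.5 kcal/mol and eight of ten fall between -7.5 kcal/mol and -4.1 kcal/mol; among those counted, this step lies inside that span. With a further step of this class in hand, the class's rule gives that step's reaction energy at B3LYP-D3(BJ)/def2-SVP as the one at B3LYP/def2-SVP less 5.5 kcal/mol, allowing 2.0 kcal/mol, that span's farthest reach from its median; the margin tells how well the one level can stand in for the other in this class, not how accurate either is. This step by the rule: -37.4 kcal/mol less 5.5 kcal/mol comes to -42.9 kcal/mol, against -44.3 kcal/mol at B3LYP-D3(BJ)/def2-SVP, a gap of 1.4 kcal/mol, inside the margin.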